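The cyclopropyl member: `O=C1CC[CH:6]=[C:10]1Br.C1CC1[C:7](=[O:9])[O:1][OH:4]>>O=C1CC[C@@H:6]2[C@@:10]1(Br)[O:4]2.C1CC1[C:7]([OH:9])=[O:1]`

The 3-nitrophenyl member: `O=C1CC[CH:6]=[C:10]1Br.O=[N+]([O-])c1cccc([C:7](=[O:9])[O:1][OH:4])c1>>O=C1CC[C@@H:6]2[C@@:10]1(Br)[O:4]2.O=[N+]([O-])c1cccc([C:7]([OH:9])=[O:1])c1`

The pair shown is made of two reactions of a single class: each time, from left to right as drawn, an epoxidation of an alkene by a peracid (the Prilezhaev reaction).

Same in both members: the left-hand side holds the bromocyclopentenone, a five-membered ring with a ketone and with bromine on C10, one end of the C6-C10 double bond, and the right-hand side holds an epoxide fused to that ring. Beside the bromocyclopentenone, the left-hand side has a peroxy acid: C7 carries the carbonyl oxygen O9 and the chain O1, O4, H4. The right-hand side has the carboxylic acid with the same group on C7.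

Three bonds are new on the right-hand side. C6-O4 and C10-O4 close a three-membered ring of C6, C10 and O4, and H4-O9 makes O9 the hydroxyl oxygen of the acid. Two bonds are gone: O4-H4 and O4-O1. C6-C10 drops to a single bond. O1-C7 rises to a double bond, and C7-O9 drops to a single bond.

The one group that differs is the group on C7: a cyclopropyl ring in the cyclopropyl member, a 3-nitrophenyl ring in the 3-nitrophenyl member. On the left-hand side it is bonded to C7 of the peroxy acid, on the right-hand side to C7 of the carboxylic acid, an atom whose bonds to O1 and O9 change. The epoxide carries neither group. In the 3-nitrophenyl member, the nitro group stands further off, meta to C7 on the ring.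

Reactants and products keep the structures optimised at B3LYP-D3(BJ)/def2-SVP, at whichever level their energy is computed; only the level changes; the reaction energies stay electronic and in the gas phase; a reaction energy is, for both members, the difference between the separate, relaxed molecules of the two sides, left-hand side subtracted from right-hand side; two reaction energies within 1.0 kcal/mol of each other are too close to call; otherwise the more negative one is named as the lower.

At B3LYP-D3(BJ)/def2-SVP the reaction energy of the cyclopropyl member is -42.4 kcal/mol and that of the 3-nitrophenyl member -44.2 kcal/mol; the two differ by 1.8 kcal/mol, with the 3-nitrophenyl member the lower.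

For the reaction energy at ωB97M-V/def2-TZVP the calculation returns -45.1 kcal/mol for the cyclopropyl member and -46.8 kcal/mol for the 3-nitrophenyl member; the difference comes to 1.7 kcal/mol, and the lower value belongs to the 3-nitrophenyl member.

The 3-nitrophenyl member's reaction energy less the cyclopropyl member's equals the energy of an exchange on paper, in which the 3-nitrophenyl member's reaction runs forwards and the cyclopropyl member's backwards.

The shifts from B3LYP-D3(BJ)/def2-SVP to ωB97M-V/def2-TZVP are -2.7 kcal/mol (the cyclopropyl member) and -2.6 kcal/mol (the 3-nitrophenyl member); the difference reads -1.8 kcal/mol at B3LYP-D3(BJ)/def2-SVP and -1.7 kcal/mol at ωB97M-V/def2-TZVP and so changes by 0.1 kcal/mol.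

For this class the count runs over 756 pairs, which draw on 492 reactions: this change of level shifts a reaction energy by 1.8 kcal/mol and the difference within a pair by 0.2 kcal/mol, median sizes; in eight pairs out of ten the difference changes by at most 0.5 kcal/mol; ranking is possible at B3LYP-D3(BJ)/def2-SVP for 418 pairs: at ωB97M-V/def2-TZVP the ranking comes out the same in 390, opposite in none, too close to call in 28; this pair was itself counted for the class.

If a further pair from the class is to be judged, the difference at B3LYP-D3(BJ)/def2-SVP is kept as the estimate at ωB97M-V/def2-TZVP, with 0.5 kcal/mol either way covering eight cases out of ten; the ranking is kept in 390 of 418 ranked pairs; one reaction energy alone shifts by 1.8 kcal/mol in the median, at least double the 0.2 kcal/mol of a difference; agreement between the two settings is counted; the accuracy of either level is a separate matter.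

This pair's own difference changes by 0.1 kcal/mol between the two settings, within the rule's 0.5 kcal/mol; at B3LYP-D3(BJ)/def2-SVP as at ωB97M-V/def2-TZVP, the lower reaction energy belongs to the 3-nitrophenyl member.

How often such an estimate holds was counted on some computed cases of the class; for further cases it may hold less often.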